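The question: which bonds change in `c1cc(S[C:4]([O:5][CH2:9][CH:2]=[CH2:6])=[S:8])ccn1>>c1cc(S[C:4](=[O:5])[S:8][CH2:6][CH:2]=[CH2:9])ccn1`, and where does this step stand in its class?

S8-C6 has to be made and O5-C9 has to be broken. The step drawn here, read from left to right, is a [3,3] rearrangement of an O-allylic thiono compound to the S-allylic thiolo compound, drawn as one step.

The reactant, `[CH2:6]=[CH:2][CH2:9][O:5][C:4](=[S:8])Sc1ccncc1`, has C4 at its centre: C4 carries a double bond to S8, a single bond to O5 and a single bond to a further, unlabelled sulfur, which bears a pyridine ring at the carbon para to the ring nitrogen. O5 carries the allyl chain, in which C9 is a methylene bonded to O5, C2 bears one hydrogen, and C6 is the terminal methylene, double-bonded to C2. The atoms S8, C4, O5, C9, C2 and C6 form an open chain in this order. The product, `[CH2:9]=[CH:2][CH2:6][S:8][C:4](=[O:5])Sc1ccncc1`, has C4 as a carbonyl carbon bearing two sulfurs. C4-O5 rises to a double bond and S8-C4 drops to a single bond. S8 carries the allyl chain through C6, a methylene in the product. C9-C2 rises to a double bond and C2-C6 drops to a single bond, and C9 is the terminal methylene of the product.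

The geometries come from B3LYP-D3(BJ)/def2-SVP and stay the same at both levels; electronic energies in the gas phase are used throughout; a reaction energy is the difference between the reactant and the product, each at its lowest located minimum. From B3LYP-D3(BJ)/def2-SVP to ωB97M-V/def2-TZVP this step's reaction energy goes from -12.5 kcal/mol to -13.6 kcal/mol: the reaction energy shifts by -1.1 kcal/mol. In this class, with 344 steps counted, the shift has its median at -1.3 kcal/mol; -1.9 kcal/mol to -0.8 kcal/mol holds eight of ten; this step, one of those counted, lies inside that span. For a further step in this class, the estimate of the reaction energy at ωB97M-V/def2-TZVP is the value at B3LYP-D3(BJ)/def2-SVP less 1.3 kcal/mol, give or take 0.6 kcal/mol, that span's farthest reach from its median; the margin is on the shift between the two levels alone, not on how accurate either level is. Worked on this step, -12.5 kcal/mol less 1.3 kcal/mol makes -13.8 kcal/mol, where ωB97M-V/def2-TZVP gives -13.6 kcal/mol, 0.2 kcal/mol away, inside the margin.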